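Take the step as drawn: `CCC(=O)[N-:6][N+:4](C)=[CH2:5].C[Se][CH:3]=[CH2:9]>>CCC(=O)[N:6]1[N:4](C)[CH2:5][C@H:3]([Se]C)[CH2:9]1`. N6 bears the carbonyl group of a propanoyl chain and a formal negative charge. Its neighbour N4 bears a methyl group and a formal positive charge, and a double bond joins it to C5, a methylene end. In the other molecule, C3 bears the methylseleno group and C9 is a methylene end.

As drawn, from left to right, this step is a 1,3-dipolar cycloaddition of an azomethine imine to an alkene.

What has to change can be read from the two sides. C5-C3 forms, N6-C9 forms, C5-N4 drops to a single bond and C3-C9 drops to a single bond. The product holds a five-membered ring of N6, N4, C5, C3 and C9, with the methylseleno group on C3 and the methyl group on N4.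

A careful reader has three things to ask of this. How high is the barrier? How much energy does the step release? And how far do those two numbers differ from one level of theory to the next?

Before any answer, the ground has to be stated. The saddle point, of exo shape, and the minima on both sides were optimised at B3LYP-D3(BJ)/def2-SVP, and each other level is a single point on those geometries. For what comes next, the level is B3LYP-D3(BJ)/def2-SVP in the gas phase, the energies are given in electronic energy and a barrier is counted from the separated molecules, unless something else is named.

What does the geometry's own level say? The calculation gives a barrier of 8.0 kcal/mol above the separated molecules, in electronic energy at B3LYP-D3(BJ)/def2-SVP in the gas phase. The whole step comes with a -47.6 kcal/mol reaction energy between the separate, relaxed molecules of the two sides, in electronic energy at B3LYP-D3(BJ)/def2-SVP in the gas phase.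

A sceptic asks next about the basis set. What stands at B3LYP-D3(BJ)/6-31G(d)? This single point yields a barrier of 7.6 kcal/mol above the separated molecules, in electronic energy at B3LYP-D3(BJ)/6-31G(d)//B3LYP-D3(BJ)/def2-SVP in the gas phase. For the whole step it has a -48.4 kcal/mol reaction energy between the separate, relaxed molecules of the two sides, in electronic energy at B3LYP-D3(BJ)/6-31G(d)//B3LYP-D3(BJ)/def2-SVP in the gas phase. Going from B3LYP-D3(BJ)/def2-SVP to B3LYP-D3(BJ)/6-31G(d)//B3LYP-D3(BJ)/def2-SVP, in electronic energy in the gas phase, moves the barrier, counted from the separated molecules, by 0.4 kcal/mol: the two values count as about the same.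

And what stands at B3LYP-D3(BJ)/def2-TZVP? Here the saddle point carries a barrier of 11.9 kcal/mol above the separated molecules, in electronic energy at B3LYP-D3(BJ)/def2-TZVP//B3LYP-D3(BJ)/def2-SVP in the gas phase. The whole step comes with a -39.4 kcal/mol reaction energy between the separate, relaxed molecules of the two sides, in electronic energy at B3LYP-D3(BJ)/def2-TZVP//B3LYP-D3(BJ)/def2-SVP in the gas phase. Going from B3LYP-D3(BJ)/def2-SVP to B3LYP-D3(BJ)/def2-TZVP//B3LYP-D3(BJ)/def2-SVP, in electronic energy in the gas phase, raises the barrier, counted from the separated molecules, by 3.9 kcal/mol.

Now the basis set of the optimisation returns, under another name of level: what does B3LYP/def2-SVP give? The answer for the saddle point is a barrier of 17.8 kcal/mol above the separated molecules, in electronic energy at B3LYP/def2-SVP//B3LYP-D3(BJ)/def2-SVP in the gas phase. The two sides stand apart by a -37.6 kcal/mol reaction energy between the separate, relaxed molecules of the two sides, in electronic energy at B3LYP/def2-SVP//B3LYP-D3(BJ)/def2-SVP in the gas phase. Going from B3LYP-D3(BJ)/def2-SVP to B3LYP/def2-SVP//B3LYP-D3(BJ)/def2-SVP, in electronic energy in the gas phase, raises the barrier, counted from the separated molecules, by 9.8 kcal/mol.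

One level remains to be asked, ωB97M-V/def2-TZVP: what are its two numbers? Its single point has a barrier of 13.2 kcal/mol above the separated molecules, in electronic energy at ωB97M-V/def2-TZVP//B3LYP-D3(BJ)/def2-SVP in the gas phase. The whole step comes with a -49.4 kcal/mol reaction energy between the separate, relaxed molecules of the two sides, in electronic energy at ωB97M-V/def2-TZVP//B3LYP-D3(BJ)/def2-SVP in the gas phase. Going from B3LYP-D3(BJ)/def2-SVP to ωB97M-V/def2-TZVP//B3LYP-D3(BJ)/def2-SVP, in electronic energy in the gas phase, raises the barrier, counted from the separated molecules, by 5.2 kcal/mol.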